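Look at this reaction with me: `n1c(-c2c(Nc3nc(Nc4[cH:5][cH:1][c:2](N(C)C5CCN(C)CC5)cc4)ncc3Cl)cccc2)nn(C(C)C)c1.[CH3:8]>>[C@@H:1]1([CH3:8])[CH:5]=C(Nc2ncc(Cl)c(n2)Nc2c(-c3ncn(n3)C(C)C)cccc2)C=C[C:2]1N(C1CCN(C)CC1)C`. What came to the forecaster's mind first? The forecaster thought of a small radical attacking an electron-rich ring, with the new C1-C8 bond paying for what the ring gives up.

The change drawn is an addition of a small carbon radical to a ring carbon of a six-membered aromatic ring.

Read the drawing with me. On the left you have the substrate and the methyl radical, whose carbon is C8. C2 carries the tertiary amino group, C1 is its ring neighbour, and C1-C8 is the one new bond as drawn.

How high should the barrier be? The forecaster reasoned that the methyl radical is barely polar and that polar effects should be small. It expected a barrier close to that of simple addition to benzene. Spin in the product should reach the carbon bearing the tertiary amino group, and that group should lower the barrier slightly. The forecaster assumed that the size of the same group would raise it slightly. Attraction between the radical and so large a molecule should trim it a little more.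

And how long should the forming bond be at the transition state? The forecaster judged the step exothermic and pictured an early transition state. It expected a long forming bond, like those of other methyl radicals adding to aromatic rings.

Now you can turn to the calculation. A neural network potential named OrbMol v2 gave both energies and geometries. The measure is gas-phase electronic energy, from the separated molecules.

How high is the climb? The calculation gives a 7.0 kcal/mol barrier, and the blind forecast of 8.0 kcal/mol for the barrier proved 1.0 kcal/mol too high. For the step as a whole you have a -18.6 kcal/mol reaction energy, between the isolated, relaxed molecules of the two sides. One initial conformer lies behind the barrier.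

What happens in the ring? In the drawn product, C1 carries the methyl group, and C5-C1 and C1-C2 are both single bonds. So take those two ring bonds and compare the pictures. You begin with C1-C2 measuring 1.40 Å in the path's first minimum and C5-C1 at 1.39 Å at the path's start. Then you meet C1-C2 at 1.43 Å in the transition state and C5-C1 at 1.41 Å in the transition structure. Then come C1-C2 at 1.51 Å at the path's end and C5-C1 at 1.50 Å at the path's product end, and beside them C1-C8 at 1.55 Å at the end of the path.

And the new bond at the saddle point? There you have a C1-C8 distance of 2.21 Å in the transition state, and the guess of 2.30 Å for C1-C8 ended up 0.09 Å too long. The potential aims to copy ωB97M-V in def2-TZVPD. The energy of the separated reactants was raised by four tenths of a kcal/mol, to match DFT on like steps.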